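On seeing `C=[C:8]1N[C:3](O)([NH:9][C-:5]=[NH2+])[O:6]1` beside `[H]/[N:9]=[C:5](\N)[C:8](=C)N[C:3](O)=[O:6]`, the forecaster thought of C5 as a carbon nucleophile. The forecaster reasoned that a carbanion next to an iminium group would be reactive, and that the short tether through N9 and C3 would keep it close to C8. C8 was expected to take the attack, since the forecaster reasoned that O6 could leave it while staying bonded to C3.

What did that mean for the barrier? The forecaster argued that the driving force should be large, because formal charges would be cancelled and a ring would open. It reasoned that bringing C5 over C8 through a small loop while a carbon-oxygen bond loosens would cost something. The forecaster concluded that the climb should be neither easy nor forbidding.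

What of the geometry at the saddle point? The forecaster expected a long partial bond between C5 and C8, as it thought usual for a carbanion meeting an alkene carbon. The bond from C8 to O6 was expected to be stretched but still present, since the forecaster thought that the growing carbonyl at C3 would help oxygen to leave. The forecaster judged that one bond would be partly made and one partly broken to like degrees, and that the third change would come behind them, so it guessed a central transition state.

As drawn, the changes are these. C5-C8 forms, C8-O6 breaks and C3-N9 breaks. The reacting atoms make a ring of five atoms at the saddle point.

How high is the climb? A word on conventions comes here: unless something else is named, an energy here is an electronic energy at M06-2X/def2-TZVP on geometries from B3LYP-D3(BJ)/def2-SVP in the gas phase, and a barrier is counted from the minimum at the reactant end of the path. Three methods were tried on one set of geometries: on the geometries optimised at B3LYP-D3(BJ)/def2-SVP, the saddle point's and those of the minima on both sides, the barrier in electronic energy above the minimum at the reactant end of the path in the gas phase comes to 51.6 kcal/mol at B3LYP-D3(BJ)/def2-SVP, 51.3 kcal/mol at ωB97M-V/def2-TZVP and 51.8 kcal/mol at M06-2X/def2-TZVP. On the height of the climb, the blind forecast of 25.0 kcal/mol for the barrier in electronic energy above the minimum at the reactant end of the path at M06-2X/def2-TZVP//B3LYP-D3(BJ)/def2-SVP in the gas phase was 26.8 kcal/mol too low. Beyond the saddle point lies a reaction energy of -61.9 kcal/mol in electronic energy between the minima at the two ends of the path at M06-2X/def2-TZVP//B3LYP-D3(BJ)/def2-SVP in the gas phase.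

How close has C5 come to C8? The optimised saddle point has C5-C8 at 1.96 Å at the transition state. The forecast of 2.25 Å for C5-C8 was 0.29 Å too long. In the finished molecule the calculation finds C5-C8 at 1.50 Å at the product end of the path.

How stretched is the bond to oxygen? It starts as C8-O6 at 1.38 Å at the reactant end of the path, and the saddle point shows C8-O6 at 1.61 Å at the transition state. For this bond, the forecast of 1.85 Å for C8-O6 was 0.24 Å too long.

How far have the bonds changed? Here charges are IAO charges and bond orders are Wiberg bond orders in the IAO basis, at B3LYP-D3(BJ)/def2-SVP. By that count, C5-C8 has made 50% of its change in bond order at the transition state, and C8-O6 has made 33% of its change in bond order. For the third bond, C3-N9 has made 17% of its change in bond order. The mean is next: on average the three forming and breaking bonds stand at 34% of their change in bond order. Regarding where the saddle point lies on the path, the blind forecast that the transition state would be central does not hold: this is an early transition state.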